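`CO[CH2:4][C@@H:8](C)[O:7][C:6](C)=[O:1]`

Study notes on this one. Start with the groups at the reacting atoms: C8 carries a methyl group, one hydrogen and the ester oxygen O7, with its configuration drawn; next door, C4 carries the methoxy group and two hydrogens, one of them H4; C6 carries a methyl group and the carbonyl oxygen O1. The step as drawn: `CO[CH2:4][C@@H:8](C)[O:7][C:6](C)=[O:1]>>CO/[CH:4]=[CH:8]/C.C[C:6](=[O:7])[OH:1]`. The step drawn here, read from left to right, is an ester pyrolysis (syn elimination of an acid from a carboxylic or carbonic ester). On the left stands one molecule, an acetic ester whose alcohol part is a three-carbon chain ending in the methoxy group. On the right stand two: `C/[CH:8]=[CH:4]/OC`, an enol ether drawn trans, and `C[C:6](=[O:7])[OH:1]`, acetic acid. H4 passes from C4 to O1: H4-O1 is the new bond, and H4-C4 is lost. C8-O7 breaks as well. C4-C8 rises to a double bond. O7-C6 rises to a double bond, and C6-O1 drops to a single bond. Electronic energies in the gas phase are used throughout; reaction energies are differences between the separate, relaxed molecules of the two sides; the geometries come from B3LYP-D3(BJ)/def2-SVP and stay the same at both levels. This step's reaction energy reads 11.9 kcal/mol at B3LYP/def2-SVP and 16.7 kcal/mol at B3LYP-D3(BJ)/def2-SVP; that is a shift of +4.8 kcal/mol. In this class, with 220 steps counted, the median shift is +4.8 kcal/mol, with eight of ten between +3.9 kcal/mol and +6.5 kcal/mol; this step is among those counted and lies inside that span. With a further step of this class in hand, the estimate of the reaction energy at B3LYP-D3(BJ)/def2-SVP is the value at B3LYP/def2-SVP plus 4.8 kcal/mol, usually to within 1.7 kcal/mol, as far as that span reaches from the median; the margin tells how well the one level can stand in for the other in this class, not how accurate either is. On this step 11.9 kcal/mol plus 4.8 kcal/mol gives 16.7 kcal/mol, which is the value computed at B3LYP-D3(BJ)/def2-SVP to the tenth.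

How often such an estimate holds was counted on some computed cases of the class; for further cases it may hold less often.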